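`c1cccc(c1Cn1c2cnc([n:5][c:1]2[n:7](-[c:2]2[c:10](ccc[cH:4]2)[O:3]C)[c:9]1=[O:8])NC1CC1)OC`

We start with a fused pair of rings: a five-membered urea-type ring sharing an edge with a six-membered ring that holds two nitrogens and carries a cyclopropylamino group. One nitrogen of the five-membered ring carries a methoxybenzyl group, and the other, N7, carries a methoxyphenyl ring through the bond N7-C2. Here it is on the board: `c1cccc(c1Cn1c2cnc([n:5][c:1]2[n:7](-[c:2]2[c:10](ccc[cH:4]2)[O:3]C)[c:9]1=[O:8])NC1CC1)OC`. The moving part is that bond, N7-C2, and we turn the methoxyphenyl ring about it. What happens here is a rotation around the bond linking two aromatic rings, through the plane. Next to the axis, C9 bears a carbonyl oxygen, C1 belongs to a fused ring, C4 bears a hydrogen and C10 bears a methoxy group. The source of both energies and geometries is OrbMol v2 (a neural network potential).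

The forecaster noted that N7 sat in a five-membered ring, whose splayed neighbours C1 and C9 gave an ortho group more room than a six-membered ring would have, and that only one ortho position was substituted. In the flat form it saw the methoxy side lying against the carbonyl, with O3 driven toward O8, and it took this meeting of two electron-rich oxygens as the main cost, with the methyl on O3 free to point away. On the other edge it judged the contact of H4 with C1 and N5 mild, perhaps slightly attractive, returning a little energy. It gave conjugation between the rings only a modest role, as the electron pair on N7 was already shared with the carbonyl and the fused ring. It settled on a moderate barrier, eased by in-plane bending of the bond and some pyramidal give at N7. For the start it pictured the rings strongly twisted but short of perpendicular, held there by the oxygen repulsion and the weak conjugation, and it left the distant benzyl group out of account.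

Now we turn to the computed path, and we begin with its geometry. At the top C1 faces C4 and C9 faces C10. The angle between the two ring planes reads 1° at the top, against about 70° at the outset and about 70° at the finish. The torsion C1-N7-C2-C10 is 180° at the top. We have two edges to watch on the board. Where C1 passes C4, the nearest approach is N5···H4 at 1.97 Å. On the edge where C9 faces C10, the closest contact at the top is O8···O3 at 2.46 Å. Next we check the bond and the angle beside it. At the top the angle N7-C2-C10 comes to 126°; it is 118° at the outset and 119° at the finish. At the outset N7-C2 is 1.42 Å, at the top 1.46 Å, at the finish 1.42 Å. The potential approximates ωB97M-V/def2-TZVPD. With the geometry on the board, we come to the energies. Gas-phase electronic energy is meant, counted from the first minimum, save where noted. We read off a 19.1 kcal/mol barrier in electronic energy, and the same path gives a barrier of 19.4 kcal/mol in free energy at 298 K, low modes treated after Grimme. The barrier is that of a single initial conformer. The end minus the start is 0.8 kcal/mol in electronic energy, too little to call one the lower. In free energy at 298 K, end minus start is 0.4 kcal/mol. The passage with C1 facing C10 was not computed. Now we hold the forecast against these numbers. The guess for the barrier in electronic energy, 12.0 kcal/mol, turned out 7.1 kcal/mol too low. On the twist at the start the forecaster said 66°, which is about 4° too narrow.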